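`C[C@H:5](CO)/[CH:8]=[CH:4]\[CH:1]=[CH2:2]`

A methyl group, a hydroxymethyl group and one hydrogen, H5, sit on C5, and the fourth substituent of C5 is a diene chain, attached through C8: `C[C@H:5](CO)/[CH:8]=[CH:4]\[CH:1]=[CH2:2]>>C/[C:5](CO)=[CH:8]/[CH:4]=[CH:1]\[CH3:2]`.

The step drawn here, read from left to right, is a [1,5]-sigmatropic hydrogen shift.

What does the chain look like in the reactant? It runs C8, C4, C1, C2. C8-C4 is a double bond, drawn cis, with C5 and C1 on the same side of it. C4-C1 is a single bond. C1-C2 is a double bond, and C2 is a terminal methylene carbon with two hydrogens. C8, C4 and C1 each bear one hydrogen.

What stands at C5 beyond the chain? C5 is the one stereocentre of the reactant, with four different substituents as drawn. The oxygen of the hydroxymethyl group lies outside the named atoms, and it takes part in none of the bonds that change.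

Which bonds to hydrogen change? H5-C5 breaks and H5-C2 forms. C5 and C2 are the two ends of the five-carbon stretch C5, C8, C4, C1, C2, and H5 is bonded to one end on the left of the arrow and to the other end on the right.

What happens between those two ends? C5-C8 rises to a double bond. C8-C4 drops to a single bond. C4-C1 rises to a double bond. C1-C2 drops to a single bond.

What is new in the product, `[CH3:2]/[CH:1]=[CH:4]\[CH:8]=[C:5](\C)CO`? Its two double bonds lie at C5-C8 and C4-C1, the latter drawn cis, with C8 and C2 on the same side. C2 is now a methyl carbon with three hydrogens. C5 bears the methyl and hydroxymethyl groups and the double bond to C8, and its stereocentre is gone.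

Counted from the reactant at its lowest located minimum; in this class one molecule passes through the saddle point; all at B3LYP-D3(BJ)/def2-SVP in the gas phase, the geometries and harmonic frequencies too. Added here is the change in zero-point energy, the energy that a molecule's vibrations keep even at absolute zero. This reaction's barrier: 36.0 kcal/mol in electronic energy, 32.7 kcal/mol with zero-point energy; the correction is -3.3 kcal/mol. 610 reactions of the class are counted: their median correction is -3.0 kcal/mol, and four of five run from -3.5 kcal/mol to -2.4 kcal/mol. What to try on a further reaction of the class: take off 3.0 kcal/mol, allow a margin of 0.6 kcal/mol; at least four cases in five stayed inside that. Here: 33.0 kcal/mol with the median correction, 32.7 kcal/mol by the calculation: 0.3 kcal/mol apart, inside the margin.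

How often such an estimate holds was counted on some computed cases of the class; for further cases it may hold less often.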